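`COc1cc[c:7]([CH-:3][O:2][CH2:9][CH:8]=[CH2:1])cc1`

Two carbanions are compared, and each carries its aryl ring directly on the anionic carbon C3. In the 4-methoxyphenyl member, `[CH2:1]=[CH:8][CH2:9][O:2][CH-:3][c:7]1ccc(OC)cc1`, a methoxy group stands para to C3 on the ring. In the 2-chlorophenyl member, `[CH2:1]=[CH:8][CH2:9][O:2][CH-:3][c:7]1ccccc1Cl`, a chlorine stands ortho to C3. Besides the ring, C3 bears O2, and O2 carries the allyl chain at C9. For the 4-methoxyphenyl member the step is drawn as `COc1cc[c:7]([CH-:3][O:2][CH2:9][CH:8]=[CH2:1])cc1>>COc1cc[c:7]([C@H:3]([CH2:1][CH:8]=[CH2:9])[O-:2])cc1`. C1-C3 forms, C9-O2 breaks, C8-C9 rises to a double bond and C1-C8 drops to a single bond, in the same step. The group that varies is thus attached through the ring to C3, an atom that gains a bond.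

From the structures one would expect the ortho chlorine to pull density away from C3 and to stabilise the negative charge of the reactant. The forecaster reasoned that this stabilised carbanion would be less nucleophilic and would need a higher barrier. The para methoxy group was expected to push density toward C3 and to raise the energy of the reactant carbanion. The forecaster concluded that the 4-methoxyphenyl member would have the lower barrier. The forecaster judged that the gap should be that of a substituent effect on an already delocalised benzylic anion.

Unless the sentence names something else, read every energy as electronic energy at ωB97M-V/def2-TZVP on geometries from B3LYP-D3(BJ)/def2-SVP in the gas phase and every barrier as measured from the reactant at its lowest located minimum. On the direction of the effect, the blind forecast that the 4-methoxyphenyl member would have the lower barrier holds: the barrier in electronic energy above the reactant at its lowest located minimum at ωB97M-V/def2-TZVP//B3LYP-D3(BJ)/def2-SVP in the gas phase for the 2-chlorophenyl member, 12.5 kcal/mol, is higher than that for the 4-methoxyphenyl member, 11.0 kcal/mol. The blind forecast of 2.5 kcal/mol for the gap by which the 4-methoxyphenyl member would lie below the other, both barriers taken in electronic energy above the reactant at its lowest located minimum at ωB97M-V/def2-TZVP//B3LYP-D3(BJ)/def2-SVP in the gas phase, came out 1.0 kcal/mol too large, which counts as a hit. Between the two members, the barrier in electronic energy above the reactant at its lowest located minimum at ωB97M-V/def2-TZVP//B3LYP-D3(BJ)/def2-SVP in the gas phase of the 4-methoxyphenyl member lies 1.5 kcal/mol below that of the 2-chlorophenyl member.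

Attention now goes to the transition state of each member. The bond orders are of Wiberg's kind, in the IAO basis and the charges are IAO charges, at B3LYP-D3(BJ)/def2-SVP. The varied group is attached through its ring to C3. The bonds to ask about are C1-C3 at that atom and then C9-O2. At the transition state of the 4-methoxyphenyl member, C9-O2 is further along than C1-C3, and at the transition state of the 2-chlorophenyl member, C1-C3 is less advanced than C9-O2. Along the path, the transition state is early in both members. Taking the two bonds and the two end atoms, the two members are about the same in the mean share of their change in bond order that the two forming and breaking bonds have made, the charge on C1 and the charge on O2, all at the transition state.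

At C3, the atom that bears the ring, the charge on C3 at the transition state of the 4-methoxyphenyl member, -0.09 e, is more negative than that at the transition state of the 2-chlorophenyl member, -0.06 e. C9, at the other end of the breaking bond, shows a charge of -0.13 e on C9 at the transition state of the 4-methoxyphenyl member and a charge of -0.15 e on C9 at the transition state of the 2-chlorophenyl member. For the evenness of the two bond changes, the synchronicity at the transition state of the 4-methoxyphenyl member, 0.57, is larger than that at the transition state of the 2-chlorophenyl member, 0.49. At the product end of the step, the reaction energy in electronic energy between the reactant and the product, each at its lowest located minimum at ωB97M-V/def2-TZVP//B3LYP-D3(BJ)/def2-SVP in the gas phase for the 2-chlorophenyl member, -22.6 kcal/mol, is higher than that for the 4-methoxyphenyl member, -27.4 kcal/mol. Each member also has a barrier on the geometry method: the barrier in electronic energy above the reactant at its lowest located minimum at B3LYP-D3(BJ)/def2-SVP in the gas phase for the 4-methoxyphenyl member, 5.3 kcal/mol, is lower than that for the 2-chlorophenyl member, 6.4 kcal/mol.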